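In `COC(=O)c1ccc([C:1]#[N+:4][CH-:5]/[CH:9]=[CH:2]\[CH3:8])cc1>>COC(=O)c1ccc(/[CH:1]=[N:4]/[CH:5]=[CH:9]\[CH:2]=[CH2:8])cc1`, the nitrile carbon C1 carries a benzene ring with an ester group para to it, and the methyl carbon C8 sits on the alkene carbon C2. The step drawn here, read from left to right, is a [1,6] shift of hydrogen from a methyl group, cis to the dipole on the far carbon of the vinyl group, to the nitrile carbon of a C-vinyl nitrile ylide, giving a 2-azatriene. The reactant is a neutral molecule with formal charges drawn on two neighbouring atoms: N4 bears the positive charge and C5 the negative charge. N4 is linked by a triple bond to C1 and by a single bond to C5. C5 carries one hydrogen and is joined to C9, which also carries one hydrogen and stands in a double bond to C2. C2 has one hydrogen of its own and holds C8, whose three hydrogens include H8. Across that double bond, C5 and C8 are drawn cis. The chain from C1 through N4, C5, C9 and C2 to C8 counts six atoms, and H8 passes from one end of this chain to the other: H8-C8 breaks and H8-C1 forms. C8 is left with two hydrogens, as a methylene end. C8-C2 rises to a double bond, C2-C9 drops to a single bond, and C9-C5 rises to a double bond. Across the new double bond C9-C5, N4 and C2 are drawn cis. The carbon-nitrogen bond at the nitrile carbon is drawn triple in the reactant and double in the product, where C1 bears the former H8 and the benzene ring. The product is drawn with no formal charges. A barrier is counted from the reactant at its lowest located minimum; every barrier here is an electronic energy at B3LYP-D3(BJ)/def2-SVP; no structure was relaxed in a solvent model: each such model acts on the gas-phase geometries as they are. This step's barrier stands at 11.6 kcal/mol in the gas phase and at 12.2 kcal/mol in a conductor-like polarizable continuum model of toluene; that makes a shift of +0.6 kcal/mol. In the class as counted, 166 steps, eight of ten shifts lie from +0.4 kcal/mol to +0.8 kcal/mol, around a median of +0.6 kcal/mol; this step, itself counted, lies within that span. As for a further step of this class, the class's rule gives that step's barrier in the conductor-like model of toluene as the one in the gas phase plus 0.6 kcal/mol, the margin being 0.2 kcal/mol (so far does the span reach from its median); the margin is as wide as the shift scatters in the class and says nothing of a model's accuracy. Put to this step, the rule gives 11.6 kcal/mol plus 0.6 kcal/mol, or 12.2 kcal/mol: to the tenth the barrier computed in the conductor-like model of toluene; with nothing added the gap would be 0.6 kcal/mol.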